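What is the barrier of the step `CCC(=O)[N-:2][N+:4](C)=[CH2:3].c1coc([C:5]#[CH:8])c1>>CCC(=O)[N:2]1[N:4](C)[CH2:3][CH:8]=[C:5]1c1ccco1`, given that one saddle point can be quoted as several correct numbers?

Two bonds have to form, C3-C8 and N2-C5, and no bond breaks as drawn. C3-N4 drops to a single bond, and C8-C5 goes from triple to double. In the first reactant, N2 carries the negative formal charge and the propanoyl group, N4 carries the positive formal charge and a methyl group, and C3 is the methylene end. In the second reactant, C5 bears the furan ring and C8 is the terminal carbon with its hydrogen. The new ring of the product has five atoms, two nitrogens and three carbons, with one double bond left in it. The step drawn here, read from left to right, is a 1,3-dipolar cycloaddition of an azomethine imine to an alkyne.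

Several questions are open. How high is the saddle point? From which starting point is that height counted, and how far apart do the possible starting points lie? How does the number move when the same geometries are taken to other levels? Where does the step end?

The setting, unless another is named: electronic energy, ωB97M-V/def2-TZVP//B3LYP-D3(BJ)/def2-SVP, the gas phase, with a barrier measured from the separated molecules. For the climb to the saddle point, the calculation finds a 12.1 kcal/mol barrier in electronic energy above the separated molecules at ωB97M-V/def2-TZVP//B3LYP-D3(BJ)/def2-SVP in the gas phase.

The two partners also form a complex, and that minimum is a zero of its own. From this second zero, the climb comes out as a 13.5 kcal/mol barrier in electronic energy above the complex of the two partners at ωB97M-V/def2-TZVP//B3LYP-D3(BJ)/def2-SVP in the gas phase. The distance between the two zeros can also be read at the level of the optimisation. Counted from the complex of the two partners the barrier in electronic energy at B3LYP-D3(BJ)/def2-SVP in the gas phase is 4.3 kcal/mol higher than counted from the separated molecules. The depth of the complex is no sharp number here: in a double-zeta basis close partners borrow each other's basis functions, and that lowers both the complex and the transition state by a few kcal/mol against the separated molecules.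

Now the starting point returns to the separated molecules, and only the level changes. With the saddle point and the minima on both sides kept as optimised at B3LYP-D3(BJ)/def2-SVP, the barrier in electronic energy above the separated molecules in the gas phase comes to 5.8 kcal/mol at B3LYP-D3(BJ)/def2-SVP, 9.1 kcal/mol at B3LYP-D3(BJ)/def2-TZVP, 12.2 kcal/mol at ωB97X-D/def2-TZVP and 12.1 kcal/mol at ωB97M-V/def2-TZVP. What shift comes with each change? With B3LYP-D3(BJ)/def2-SVP as the reference, B3LYP-D3(BJ)/def2-TZVP//B3LYP-D3(BJ)/def2-SVP gives a barrier, counted from the separated molecules, that is 3.3 kcal/mol higher, in electronic energy in the gas phase. In the same way, with B3LYP-D3(BJ)/def2-SVP as the reference, ωB97X-D/def2-TZVP//B3LYP-D3(BJ)/def2-SVP gives a barrier, counted from the separated molecules, that is 6.4 kcal/mol higher, in electronic energy in the gas phase.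

Where does the step lead? The path ends at the ring product `CCC(=O)N1C(c2ccco2)=CCN1C`. The calculation gives a reaction energy of -54.4 kcal/mol in electronic energy between the minima at the two ends of the path at B3LYP-D3(BJ)/def2-SVP in the gas phase. The step has a reaction energy of -57.6 kcal/mol in electronic energy between the minima at the two ends of the path at ωB97M-V/def2-TZVP//B3LYP-D3(BJ)/def2-SVP in the gas phase.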